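On the left of `C[C:7]#[N+:5][CH2-:4].CCO[C:1]#[CH:3]>>CCO[C:1]1=[CH:3][CH2:4][N:5]=[C:7]1C` stand two molecules, and one group sits next to the reacting atoms of each. In one of them a methyl group sits on C7. C7 is bonded to N5, which bears a formal positive charge, and N5 is bonded to C4, a methylene end with a formal negative charge. The reacting chain thus runs C7, N5, C4, with a carbon atom at each of its ends. In the other molecule an ethoxy group sits on C1 through its oxygen atom. C1 is joined by a triple bond to C3, which carries one hydrogen atom.

The step drawn here, read from left to right, is a 1,3-dipolar cycloaddition of a nitrile ylide to an alkyne.

The labels on the right of the arrow show what must change. Two bonds form, C7-C1 and C4-C3. The two outer atoms of the nitrile ylide are then bonded to the two atoms of the alkyne's triple bond, so a ring closes. The product as drawn has a five-membered ring. Its members are C1, C3, C4, N5 and C7. C1 and C3 are joined there by a double bond, the triple bond between N5 and C7 has also become a double bond, the ethoxy group stays on C1, and the methyl group stays on C7. The drawn product carries no formal charges.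

Three things stay open from the drawing alone: where the transition state lies, how high it stands, and how far the forming bonds have come there. For these we turn to the calculation. Unless something else is named, an energy here is an electronic energy at B3LYP-D3(BJ)/def2-SVP in the gas phase and a barrier is counted from the complex of the two partners. The bond orders are of Wiberg's kind, in the IAO basis and the charges are IAO charges.

Where on the path does the transition state lie? The transition state comes at 28% of the stretch of the path in which the bonds change. The atoms to look at there are C7 and C1, and C4 and C3. 28% into the stretch of the path in which the bonds change, the electronic energy at B3LYP-D3(BJ)/def2-SVP in the gas phase stands at 10.5 kcal/mol above the complex of the two partners; C7-C1 is 2.30 Å long (bond order 0.21), C4-C3 is 2.82 Å long (0.15).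

How high does the transition state stand? The calculation gives a barrier of 10.5 kcal/mol at B3LYP-D3(BJ)/def2-SVP in the gas phase, in electronic energy, above the complex of the two partners. Beside it stands a barrier of 11.5 kcal/mol at ωB97M-V/def2-TZVP//B3LYP-D3(BJ)/def2-SVP in the gas phase, in electronic energy, above the complex of the two partners.

How far have the two forming bonds come at the transition state? Early or late is judged here by the bond orders: on average the two forming bonds have come 17% of their way at the transition state (early under 40%, late over 60%), which makes it early; the place on the way, in per cent of the stretch, is a second measure.

Along the path the bonds change in one stage. C7-C1 and C4-C3 remain the bonds to look at. How long are they near the close of the stretch? 98% into the stretch of the path in which the bonds change, the electronic energy at B3LYP-D3(BJ)/def2-SVP in the gas phase stands at 77.2 kcal/mol below the complex of the two partners; C7-C1 is 1.54 Å long (bond order 1.00), C4-C3 is 1.74 Å long (0.95). The point at 98% of that stretch is not the path's end: its energy stands 19.1 kcal/mol above the minimum at the product end of the path. The step comes out with a reaction energy of -96.3 kcal/mol at B3LYP-D3(BJ)/def2-SVP in the gas phase, in electronic energy, between the minima at the two ends of the path.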